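What barrier does this step have, and how long are its two changing bonds at the saddle point: `c1cc(-c2n(c(cc2-c2ccc(F)cc2)/[C:5]([O:1][CH2:3][CH:6]=[CH2:4])=[CH:8]\C)C)ccc1S(=O)(=O)N>>c1c(ccc(S(=O)(=O)N)c1)-c1c(cc([C:5]([C@@H:8](C)[CH2:4][CH:6]=[CH2:3])=[O:1])n1C)-c1ccc(F)cc1`?

On seeing these structures the forecaster thought of the electron-rich pyrrole on C5. Before we follow that thought, let us read the drawing slowly together. In the reactant, O1 joins C5 to the allyl chain through C3, and C5 carries a double bond to C8, which bears a methyl group. The five-membered ring also carries a methyl group on its nitrogen, a fluorophenyl group and a phenyl ring with a sulfonamide group. Between reactant and product, C3-O1 breaks and C4-C8 forms. O1-C5 turns into a double bond, and C5-C8 falls to a single bond. In the allyl part, C6-C3 becomes double, and C4-C6 turns into a single bond. The change drawn is a Claisen shift of an allyl enol ether.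

Now back to the forecaster. The forecaster reasoned that the pyrrole would stabilise a partly polarised transition state and favour carbon-oxygen cleavage. The forecaster also expected conjugation with the forming carbonyl to help. Together these effects should bring the barrier below that of the unsubstituted parent. The forecaster judged that the benefit would be limited because the pyrrole could not lie coplanar with the enol ether. The methyl group on C8 was thought to have a small net effect. For the geometry, the forecaster argued that the pyrrole would stretch C3-O1 slightly beyond its length in the parent. It reasoned that C4-C8 would also remain slightly long.

With that reasoning in hand, we can turn to the calculation. The neural network potential OrbMol v2 yielded both energies and geometries. Barriers count from the starting minimum, in gas-phase electronic energy.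

Let us begin with the energies. Product and reactant stand apart by a reaction energy of -22.7 kcal/mol between the minima at either end. For the step itself, the calculation shows a barrier of 29.0 kcal/mol. The blind forecast of 26.0 kcal/mol for the barrier ended up 3.0 kcal/mol too low. A single initial conformer underlies the barrier.

Your second question concerns the bonds, and we can approach it through their neighbours. Bond orders are Wiberg's, computed with GFN2-xTB. Around C5, the saddle point shows C5-C8 with a bond order of 1.41 at the saddle and O1-C5 with a bond order of 1.33. In the allyl part, the same structure shows C6-C3 with a bond order of 1.37 and C4-C6 with a bond order of 1.53.

Now take the new carbon-carbon bond. The saddle point shows C4-C8 with a bond order of 0.35. The product has C4-C8 of length 1.54 Å at the product end, and the saddle point has a C4-C8 separation of 2.19 Å at the saddle point. The forecast of 2.35 Å for C4-C8 proved 0.16 Å too long.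

That leaves the carbon-oxygen bond. The saddle point shows C3-O1 with a bond order of 0.46. The reactant has C3-O1 at 1.43 Å at the reactant end, and the saddle point has C3-O1 at 1.88 Å in the transition structure. The forecast of 2.00 Å for C3-O1 turned out 0.12 Å too long. The potential mimics ωB97M-V in def2-TZVPD. The energy of the saddle point was lowered by three tenths of a kcal/mol, to agree with DFT on similar steps.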